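In the reaction `C/[CH:8]=[CH:9]\[CH2:4][O:1]/[CH:5]=[CH:2]/c1cccc(Cl)c1>>C[C@H:8]([CH:9]=[CH2:4])[C@@H:2](c1cccc(Cl)c1)[CH:5]=[O:1]`, the ether oxygen O1 is bonded to two carbons, the methylene carbon C4 and the alkene carbon C5. C5 is double-bonded to C2, and C2 carries a phenyl ring with a chlorine in the meta position. On the other side of the oxygen, C4 is attached to C9, C9 is double-bonded to C8, and C8 carries a methyl group. As drawn, from left to right, this step is a Claisen-type [3,3]-sigmatropic rearrangement of an allyl vinyl or allyl aryl ether, sulfide or amine. C2-C8 forms and O1-C4 breaks. In the same step C5-O1 rises to a double bond and C4-C9 rises to a double bond, while C2-C5 drops to a single bond and C9-C8 drops to a single bond. In the product, C5 is an aldehyde carbon attached to C2, C4 is the methylene end of a terminal alkene on C9, and C2 and C8 are neighbouring stereocentres.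

At the saddle point the reacting atoms form a ring of six atoms, chair in shape. That saddle point and the minima on both sides were optimised at B3LYP-D3(BJ)/def2-SVP in the gas phase. How high is the barrier at that level, and what reaction energy goes with it? How far do these numbers differ at other levels applied to the same structures?

Unless something else is named, an energy here is an electronic energy at B3LYP-D3(BJ)/def2-SVP in the gas phase and a barrier is counted from the reactant at its lowest located minimum. For the rearrangement of the ether, the calculation gives a barrier that comes to 24.7 kcal/mol above the reactant at its lowest located minimum, in electronic energy at B3LYP-D3(BJ)/def2-SVP in the gas phase. Over the whole step, from ether to aldehyde, it has a -11.9 kcal/mol reaction energy between the reactant and the product, each at its lowest located minimum, in electronic energy at B3LYP-D3(BJ)/def2-SVP in the gas phase.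

Two further levels enter as single points on those structures. The first is ωB97M-V/def2-TZVP. Here the step has a barrier that comes to 30.9 kcal/mol above the reactant at its lowest located minimum, in electronic energy at ωB97M-V/def2-TZVP//B3LYP-D3(BJ)/def2-SVP in the gas phase. It also carries a -15.1 kcal/mol reaction energy between the reactant and the product, each at its lowest located minimum, in electronic energy at ωB97M-V/def2-TZVP//B3LYP-D3(BJ)/def2-SVP in the gas phase. Which way does the barrier shift, and by how much? For this pair of levels, going from B3LYP-D3(BJ)/def2-SVP to ωB97M-V/def2-TZVP//B3LYP-D3(BJ)/def2-SVP, in electronic energy in the gas phase, raises the barrier, counted from the reactant at its lowest located minimum, by 6.2 kcal/mol.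

The second is ωB97X-D/6-311+G(d,p). The same saddle point now stands at a barrier that comes to 29.5 kcal/mol above the reactant at its lowest located minimum, in electronic energy at ωB97X-D/6-311+G(d,p)//B3LYP-D3(BJ)/def2-SVP in the gas phase. The step carries a -16.1 kcal/mol reaction energy between the reactant and the product, each at its lowest located minimum, in electronic energy at ωB97X-D/6-311+G(d,p)//B3LYP-D3(BJ)/def2-SVP in the gas phase. What is the shift in this case? For this pair of levels, going from B3LYP-D3(BJ)/def2-SVP to ωB97X-D/6-311+G(d,p)//B3LYP-D3(BJ)/def2-SVP, in electronic energy in the gas phase, raises the barrier, counted from the reactant at its lowest located minimum, by 4.8 kcal/mol.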